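The forecaster could see the structures, the bonds that change, the level and the medium; it could see no number of the calculation. The reaction as drawn is `C[NH:3][CH2:4][C:2](C)(C)[C:6]#N>>C[C:2](C)=[CH2:4].C[NH:3][C:6]#N`.

What do the structures show? In `C[NH:3][CH2:4][C:2](C)(C)[C:6]#N`, N3 carries a methyl group and one hydrogen and is joined to the methylene carbon C4. C4 is joined to the quaternary carbon C2, which bears two methyl groups and the cyano group through C6. The products are `[CH2:4]=[C:2](C)C` and `C[NH:3][C:6]#N`. C2-C6 and C4-N3 break, N3-C6 forms, and C2-C4 rises to a double bond. The reacting atoms C2, C4, N3 and C6 form a ring of four atoms at the transition state.

What should such a step cost? The forecaster reasoned that electrons moving around so small a ring in a thermal step would be electronically unfavourable. It expected the cyano carbon to accept the lone pair of N3 readily. It expected the two methyl groups to stabilise cationic character on C2. The forecaster judged that these aids would lower the barrier only in part, and that charge separation would remain costly.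

How would the breaking bonds look at the saddle point? The forecaster reasoned that C2-C6 would stretch the most easily as C6 became bonded to nitrogen. It expected C4-N3 to be the less extended of the two. Both breaking bonds should be partly broken at that point, and the new bond should be partly formed. The forecaster concluded that the transition state would sit near the middle of the path.

How high is the climb, and how do the two ends of the path compare? Energies are given in electronic energy at M06-2X/def2-TZVP//B3LYP-D3(BJ)/def2-SVP in the gas phase, unless something else is named, and a barrier is counted from the minimum at the reactant end of the path. The overall balance of the step is a 15.7 kcal/mol reaction energy in electronic energy between the minima at the two ends of the path at M06-2X/def2-TZVP//B3LYP-D3(BJ)/def2-SVP in the gas phase. For the saddle point the calculation gives an 81.1 kcal/mol barrier in electronic energy above the minimum at the reactant end of the path at M06-2X/def2-TZVP//B3LYP-D3(BJ)/def2-SVP in the gas phase. The blind forecast of 61.0 kcal/mol for the barrier in electronic energy above the minimum at the reactant end of the path at M06-2X/def2-TZVP//B3LYP-D3(BJ)/def2-SVP in the gas phase came out 20.1 kcal/mol too low.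

What of the bond between C2 and the cyano carbon? The calculation finds a C2-C6 distance of 1.47 Å at the reactant end of the path and a C2-C6 distance of 1.70 Å at the transition state. The forecast of 2.25 Å for C2-C6 came out 0.55 Å too long.

And the bond between nitrogen and the methylene carbon? The optimised structures have a C4-N3 distance of 1.44 Å at the reactant end of the path and a C4-N3 distance of 2.12 Å at the transition state. The forecast of 2.05 Å for C4-N3 came out 0.07 Å too short, which counts as a hit. But the guess that C4-N3 would be less extended than C2-C6 does not hold.

The new bond comes next. The calculation places an N3-C6 distance of 1.48 Å beside an N3-C6 distance of 1.33 Å at the product end of the path.

The last question is the look of the transition state. Charges are IAO charges and bond orders are Wiberg bond orders in the IAO basis, at B3LYP-D3(BJ)/def2-SVP. The three bonds that form or break show an N3-C6 bond order of 0.88 at the transition state, a C2-C6 bond order of 0.65 and a C4-N3 bond order of 0.41. The link between the two alkene carbons shows a C2-C4 bond order of 1.20. On the scale of each bond's own change, N3-C6 stands at 72% of its change in bond order. On that scale, C2-C6 stands at 36% of its change in bond order, and C4-N3 stands at 61% of its change in bond order. Across the path as a whole, the path has a single stage, and along the path C2-C6 lags behind N3-C6. On average the three forming and breaking bonds stand at 57% of their change in bond order at the transition state. The blind forecast that the transition state would be central holds: this is a central transition state.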